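Which bonds have to be made and broken in `Cl/[CH:8]=[CH:7]\[CH:1]=[CH2:5].c1coc([CH:2]=[O:9])n1>>Cl[C@H:8]1[CH:7]=[CH:1][CH2:5][O:9][C@H:2]1c1ncco1`? Two have to be made: C8-C2 forms and C5-O9 forms. C8-C7 drops to a single bond, C1-C5 drops to a single bond, C2-O9 drops to a single bond, and C7-C1 rises to a double bond. As drawn, each atom keeps its old neighbours, so nothing is broken outright. The atoms C8, C7, C1, C5, O9 and C2 end up in one ring of six atoms. As drawn, from left to right, this step is a hetero-Diels-Alder reaction of a diene with a heterodienophile.

What has to be known next is where the structures come from. The saddle point and the minima on both sides were optimised at B3LYP-D3(BJ)/def2-SVP, and every other level named here is a single point on those geometries. At that saddle point the reacting atoms form a ring of six atoms, and its shape is exo. How far does the barrier differ from level to level, and how high is it at each? Energies are given in electronic energy at B3LYP-D3(BJ)/def2-SVP in the gas phase and a barrier is counted from the separated molecules, unless something else is named.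

Two of the other levels use the basis set of the geometry's own level. What does each of them do to the barrier? From B3LYP-D3(BJ)/def2-SVP to PBE0-D3(BJ)/def2-SVP//B3LYP-D3(BJ)/def2-SVP the barrier, counted from the separated molecules, falls by 1.5 kcal/mol; both barriers are in electronic energy in the gas phase. From B3LYP-D3(BJ)/def2-SVP to ωB97X-D/def2-SVP//B3LYP-D3(BJ)/def2-SVP the barrier, counted from the separated molecules, rises by 4.9 kcal/mol; both barriers are in electronic energy in the gas phase.

The two remaining levels share one functional and differ in basis set. For the first of them, from B3LYP-D3(BJ)/def2-SVP to M06-2X/6-31G(d)//B3LYP-D3(BJ)/def2-SVP the barrier, counted from the separated molecules, rises by 2.5 kcal/mol; both barriers are in electronic energy in the gas phase. For the second, from B3LYP-D3(BJ)/def2-SVP to M06-2X/6-311+G(d,p)//B3LYP-D3(BJ)/def2-SVP the barrier, counted from the separated molecules, rises by 3.7 kcal/mol; both barriers are in electronic energy in the gas phase.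

A shift is still no height, so what are the barriers themselves? The optimising level yields a 24.9 kcal/mol barrier above the separated molecules, in electronic energy at B3LYP-D3(BJ)/def2-SVP in the gas phase. The first single point brings a 23.4 kcal/mol barrier above the separated molecules, in electronic energy at PBE0-D3(BJ)/def2-SVP//B3LYP-D3(BJ)/def2-SVP in the gas phase. The second brings a 29.8 kcal/mol barrier above the separated molecules, in electronic energy at ωB97X-D/def2-SVP//B3LYP-D3(BJ)/def2-SVP in the gas phase. The third carries a 27.4 kcal/mol barrier above the separated molecules, in electronic energy at M06-2X/6-31G(d)//B3LYP-D3(BJ)/def2-SVP in the gas phase. The fourth carries a 28.6 kcal/mol barrier above the separated molecules, in electronic energy at M06-2X/6-311+G(d,p)//B3LYP-D3(BJ)/def2-SVP in the gas phase.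

One question remains open: what separates `C=C/C=C\Cl` and `O=Cc1ncco1` from `Cl[C@H]1C=CCO[C@H]1c1ncco1`? The optimising level yields a reaction energy that comes to -23.7 kcal/mol between the separate, relaxed molecules of the two sides, in electronic energy at B3LYP-D3(BJ)/def2-SVP in the gas phase. In the same order as before, the single points bring a reaction energy that comes to -31.8 kcal/mol between the separate, relaxed molecules of the two sides, in electronic energy at PBE0-D3(BJ)/def2-SVP//B3LYP-D3(BJ)/def2-SVP in the gas phase and a reaction energy that comes to -29.4 kcal/mol between the separate, relaxed molecules of the two sides, in electronic energy at ωB97X-D/def2-SVP//B3LYP-D3(BJ)/def2-SVP in the gas phase. The remaining two bring a reaction energy that comes to -30.9 kcal/mol between the separate, relaxed molecules of the two sides, in electronic energy at M06-2X/6-31G(d)//B3LYP-D3(BJ)/def2-SVP in the gas phase and a reaction energy that comes to -27.5 kcal/mol between the separate, relaxed molecules of the two sides, in electronic energy at M06-2X/6-311+G(d,p)//B3LYP-D3(BJ)/def2-SVP in the gas phase.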